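Bonds to sort out in `CC(=O)O[CH2:1][CH2:4][Se@:5](C)=[O:8]>>CC(=O)O[CH:1]=[CH2:4].C[Se:5][OH:8]`: H1-O8 has to form, H1-C1 and C4-Se5 have to break.

The step drawn here, read from left to right, is a selenoxide syn elimination.

Left side first: one neutral molecule, a two-carbon chain with the ester oxygen of an acetate on C1 and the selenium of a selenoxide, Se5, on C4. C1 is a methylene carbon carrying H1, a second hydrogen, the ester oxygen and C4. C4 is a methylene carbon too, carrying two hydrogens, C1 and Se5. Se5 carries C4, a methyl group and O8, with O8 drawn doubly bonded to it, and the structure specifies the configuration at Se5. H1 therefore stands on the carbon next to the one holding selenium, and its new partner O8 stands on selenium. Two bonds change order as drawn: C1-C4 rises to a double bond, and Se5-O8 drops to a single bond. The acetyl part, with its carbonyl and its methyl group, stands outside the list of changing bonds, and so does the methyl group on Se5. At the saddle point the reacting atoms H1, C1, C4, Se5 and O8 form a ring of five atoms.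

The right side is two neutral molecules. One is vinyl acetate, `[CH2:4]=[CH:1]OC(C)=O`, with C1 now bearing the ester oxygen and one hydrogen, and C4 a methylene end. The other is the selenenic acid `C[Se:5][OH:8]`, with Se5 now bearing the methyl group and O8, and O8 bearing the former H1.

Gas phase, electronic energies, barriers from the reactant at its lowest located minimum; the geometries come from B3LYP-D3(BJ)/def2-SVP.

The barrier of this step: 31.1 kcal/mol at M06-2X/def2-TZVP; 31.5 kcal/mol at ωB97M-V/def2-TZVP; the move, +0.4 kcal/mol.

That move has a median of +0.8 kcal/mol in its class (57 steps computed alike) and runs from +0.4 kcal/mol to +1.1 kcal/mol in eight of ten: this step lies at the lower edge of that span.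

The barrier at M06-2X/def2-TZVP with the class's median added came within 0.4 kcal/mol of the barrier at ωB97M-V/def2-TZVP in eight of ten or more of these steps: allow for as much on a next step of the class.

For this step too the sum came within the allowance: 31.9 kcal/mol, 0.4 kcal/mol from its barrier at ωB97M-V/def2-TZVP; with nothing added the two barriers lie 0.4 kcal/mol apart; this step is one of the 57 steps counted.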